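Let us start with what sits where in `CC[C:7]#[N+:8][CH2-:1].CO[C:4](C)=[CH2:3]>>CC[C:7]1=[N:8][CH2:1][CH2:3][C@:4]1(C)OC`. On the left, C7 carries an ethyl group and a triple bond to N8, and N8 is joined to C1, a methylene end. N8 bears a formal positive charge and C1 a formal negative one. On the right, C4 carries a methyl group and a methoxy group, and its double-bond partner C3 is a bare methylene end. Two bonds must form, C7-C4 and C1-C3, while C4-C3 drops to a single bond and C7-N8 drops to a double bond. The ring that closes has five atoms: C7, N8, C1, C3 and C4.

As drawn, from left to right, this step is a 1,3-dipolar cycloaddition of a nitrile ylide to an alkene.

How high should the climb be from these structures alone? The forecaster reasoned that a dipole of this kind would pair best with an electron-poor alkene. It thought the methoxy group on C4 would make this alkene electron-rich and weaken the frontier-orbital match. That mismatch should raise the barrier. The forecaster assumed that the reactivity of the dipole would still keep the barrier in check.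

And the overall energy change? Two new sigma bonds and a neutral imine should replace a carbon-carbon pi bond and a charge-separated dipole. The forecaster expected that exchange to release a great deal of energy. It reasoned that the quaternary centre at C4 and the methoxy group on the starting alkene would trim that gain.

Now we need our ground rules: unless something else is named, an energy here is an electronic energy at ωB97M-V/def2-TZVP on geometries from B3LYP-D3(BJ)/def2-SVP in the gas phase and a barrier is counted from the separated molecules. For the bare saddle point, the calculation gives a barrier that comes to 11.7 kcal/mol above the separated molecules, in electronic energy at ωB97M-V/def2-TZVP//B3LYP-D3(BJ)/def2-SVP in the gas phase. The blind forecast of 9.0 kcal/mol for the barrier in electronic energy above the separated molecules at ωB97M-V/def2-TZVP//B3LYP-D3(BJ)/def2-SVP in the gas phase came out 2.7 kcal/mol too low.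

Let us walk along the kinds of energy. The first rung of our ladder carries a barrier that comes to 12.4 kcal/mol above the separated molecules, in electronic energy with zero-point energy at ωB97M-V/def2-TZVP//B3LYP-D3(BJ)/def2-SVP in the gas phase. The next rung carries a barrier that comes to 12.1 kcal/mol above the separated molecules, in enthalpy at ωB97M-V/def2-TZVP//B3LYP-D3(BJ)/def2-SVP in the gas phase. With free energy we arrive at a barrier that comes to 24.5 kcal/mol above the separated molecules, in free energy (harmonic, 1 atm) at ωB97M-V/def2-TZVP//B3LYP-D3(BJ)/def2-SVP in the gas phase. The low-mode treatment brings us to a barrier that comes to 25.4 kcal/mol above the separated molecules, in free energy (low modes after Grimme, 1 atm) at ωB97M-V/def2-TZVP//B3LYP-D3(BJ)/def2-SVP in the gas phase.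

One more choice remains on the board. The standard state of a free energy for dissolved molecules is the reference concentration at which each species is taken to be present. Switching it gives us a barrier that comes to 22.6 kcal/mol above the separated molecules, in free energy (harmonic, 1 M) at ωB97M-V/def2-TZVP//B3LYP-D3(BJ)/def2-SVP in the gas phase. Making both choices at once, we land on a barrier that comes to 23.5 kcal/mol above the separated molecules, in free energy (low modes after Grimme, 1 M) at ωB97M-V/def2-TZVP//B3LYP-D3(BJ)/def2-SVP in the gas phase.

Where does the step lead? The path ends with a reaction energy of -58.4 kcal/mol between the minima at the two ends of the path, in electronic energy at B3LYP-D3(BJ)/def2-SVP in the gas phase. Its two ends also span a reaction energy of -67.4 kcal/mol between the minima at the two ends of the path, in electronic energy at ωB97M-V/def2-TZVP//B3LYP-D3(BJ)/def2-SVP in the gas phase. The separated molecules give a reaction energy of -72.3 kcal/mol between the separate, relaxed molecules of the two sides, in electronic energy at ωB97M-V/def2-TZVP//B3LYP-D3(BJ)/def2-SVP in the gas phase. The blind forecast of -58.0 kcal/mol for the reaction energy in electronic energy between the separate, relaxed molecules of the two sides at ωB97M-V/def2-TZVP//B3LYP-D3(BJ)/def2-SVP in the gas phase came out 14.3 kcal/mol too high.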